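The forecaster had before it only the two drawn structures, the list of bonds that change, and the question asked; it had no energy, no geometry and no bond order from the calculation. The open-chain reactant is `C=[C:2]=[N:1][C:3](N)=[C:9](C)C` and the ring product is `C=[C:2]1[N:1]=[C:3](N)[C:9]1(C)C`. Anyone can read the change off these drawings. C9, which carries two methyl groups, is joined to C3, which carries the amino group; C3 is joined to N1, and N1 to C2, the central carbon of the cumulated unit with its terminal methylene end. C9-C2 forms, and a ring of four atoms closes. C3-C9 drops to a single bond, C3-N1 rises to a double bond, and N1-C2 drops to a single bond. The methylene group remains outside the ring.

From these structures the forecaster reasoned that the amino group should make C9 nucleophilic and that C2 should be electrophilic. It reasoned that this pairing should reduce the cost of bending the cumulated unit. Against this, the forecaster held that forming a four-membered ring and bending a linear unit would be the main source of the barrier. The barrier was therefore expected to lie below that of an unactivated closure of the same kind. For the geometry, the forecaster pictured C9 and C2 as still apart at the saddle point, at a separation that a bond just starting to form in a pericyclic closure should have. The forecaster assumed that the reaction would be close to thermoneutral, and it concluded that the transition state should therefore be central.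

Turning to the calculation, the path runs in one stage, and the saddle point has a single imaginary frequency of 481i cm-1. The geometry there shows C9-C2 at 2.18 Å at the transition state, to be set beside C9-C2 at 1.54 Å at the product end of the path. A convention is needed for the electronic description: by bond order is meant the Wiberg bond order in the IAO basis, by charge the IAO charge, at B3LYP-D3(BJ)/def2-SVP. The calculation gives C9-C2 with a bond order of 0.42 at the transition state, and C9-C2 stands at 40% of its change in bond order. The three bonds of the old chain appear as C3-C9 with a bond order of 1.27, C3-N1 with a bond order of 1.26 and N1-C2 with a bond order of 1.52. On the question of polarity at the two termini, the calculation gives a charge of -0.06 e on C9 at the reactant end of the path and a charge of 0.21 e on C2; at the saddle point it gives a charge of -0.08 e on C9 at the transition state and a charge of 0.20 e on C2.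

For the energies, barriers are counted from the minimum at the reactant end of the path; unless something else is named they are given in electronic energy, in the gas phase, at ωB97M-V/def2-TZVP//B3LYP-D3(BJ)/def2-SVP. The calculation gives a barrier of 28.8 kcal/mol in electronic energy above the minimum at the reactant end of the path at ωB97M-V/def2-TZVP//B3LYP-D3(BJ)/def2-SVP in the gas phase. For the whole step it gives a reaction energy of -15.4 kcal/mol in electronic energy between the minima at the two ends of the path at ωB97M-V/def2-TZVP//B3LYP-D3(BJ)/def2-SVP in the gas phase. At this level the step runs further downhill than the nearly thermoneutral reaction that the forecaster assumed.

The guesses can now be taken one by one. On the height of the climb, the blind forecast of 29.0 kcal/mol for the barrier in electronic energy above the minimum at the reactant end of the path at ωB97M-V/def2-TZVP//B3LYP-D3(BJ)/def2-SVP in the gas phase came out 0.2 kcal/mol too high, which counts as a hit. On the separation of the two carbons that join, the blind forecast of 2.10 Å for C9-C2 at the transition state came out 0.08 Å too short, which counts as a hit. On where the saddle point lies along the path, the blind forecast that the transition state would be central does not hold: the saddle point is early.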